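The nitrone `[CH2:3]=[N+:8]([O-:9])CC` has three atoms to look at. N8 carries an ethyl group and a formal positive charge. O9, bonded to N8, carries a formal negative charge. C3 is a methylene end, double-bonded to N8. The alkyne `[CH:2]#[C:4]Cc1cccnc1` has its triple bond between C4 and C2. C2 is the terminal carbon and holds one hydrogen. C4 carries a methylene group, and that methylene group is joined to a pyridine ring at the ring's third position.

The whole change, with labels on the reacting atoms, is `CC[N+:8](=[CH2:3])[O-:9].c1cncc(C[C:4]#[CH:2])c1>>CC[N:8]1[CH2:3][C:4](Cc2cccnc2)=[CH:2][O:9]1`. As drawn, from left to right, this step is a 1,3-dipolar cycloaddition of a nitrone to an alkyne.

Reading the two sides against each other, two bonds form: C3-C4 joins the methylene end of the nitrone to the substituted alkyne carbon, and O9-C2 joins the oxygen to the terminal carbon. C3-N8 drops to a single bond. C4-C2 is drawn triple on the left and double on the right. The drawn product holds a five-membered ring of N8, C3, C4, C2 and O9, with the ethyl group still on N8 and the methylene group and its pyridine ring on C4.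

What remains open needs numbers. From here on, energies are given in electronic energy at B3LYP-D3(BJ)/def2-SVP in the gas phase and a barrier is counted from the complex of the two partners, unless something else is named. Likewise, by bond order is meant the Wiberg bond order in the IAO basis.

How far apart do C3 and C4 stand, and O9 and C2, near the opening of the stretch in which the bonds change? The point at 2% of the stretch of the path in which the bonds change has an electronic energy at B3LYP-D3(BJ)/def2-SVP in the gas phase of 5.5 kcal/mol above the complex of the two partners, with 2.66 Å for C3-C4 (bond order 0.06), 2.45 Å for O9-C2 (0.07).

How high is the barrier to the ring closure? The calculation finds a 14.6 kcal/mol barrier above the complex of the two partners, in electronic energy at B3LYP-D3(BJ)/def2-SVP in the gas phase. Beside it stands an 18.2 kcal/mol barrier above the complex of the two partners, in electronic energy at ωB97M-V/def2-TZVP//B3LYP-D3(BJ)/def2-SVP in the gas phase.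

Where on the path does the transition state lie? 40% of the stretch of the path in which the bonds change lies before the transition state. The path runs in one stage.

What lengths do C3-C4 and O9-C2 have at that place? The point at 40% of the stretch of the path in which the bonds change has an electronic energy at B3LYP-D3(BJ)/def2-SVP in the gas phase of 14.6 kcal/mol above the complex of the two partners, with 2.18 Å for C3-C4 (bond order 0.35), 2.11 Å for O9-C2 (0.33).

Does that place count as early or late? Early or late is judged here by the bond orders: on average the two forming bonds have come 32% of their way at the transition state (early under 40%, late over 60%), which makes it early; the place on the way, in per cent of the stretch, is a second measure.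

What do C3-C4 and O9-C2 look like near the close of the stretch? The point at 99% of the stretch of the path in which the bonds change has an electronic energy at B3LYP-D3(BJ)/def2-SVP in the gas phase of 34.5 kcal/mol below the complex of the two partners, with 1.55 Å for C3-C4 (bond order 0.96), 1.46 Å for O9-C2 (0.99). From the point at 99% of that stretch the energy has 8.6 kcal/mol yet to fall to the minimum at the product end of the path. In the calculation the step has a reaction energy that comes to -43.1 kcal/mol between the minima at the two ends of the path, in electronic energy at B3LYP-D3(BJ)/def2-SVP in the gas phase.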